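`CC[C:1]#[N+:7][CH2-:3].CCC/[CH:5]=[CH:2]/C`

The question is what exchanging the propyl group on C5 of the alkene for a propanoyl group does to the barrier and the transition state of its cycloaddition with a nitrile ylide.

The propyl member is drawn as `CC[C:1]#[N+:7][CH2-:3].CCC/[CH:5]=[CH:2]/C>>CCC[C@@H:5]1[C:1](CC)=[N:7][CH2:3][C@H:2]1C`. The nitrile ylide `[CH2-:3][N+:7]#[C:1]CC` carries an ethyl group on C1, N7 sits next to C1, and C3 is its methylene end. The alkene `C/[CH:2]=[CH:5]/CCC` carries the propyl group on C5 and a methyl group on C2. In the propanoyl member the alkene is `C/[CH:2]=[CH:5]/C(=O)CC`, with the propanoyl group on C5 and the same methyl group on C2, and the ylide stays the same. The change thus sits directly on C5, an atom that gains a bond. Two bonds form, C1-C5 and C3-C2, and C5-C2 drops to a single bond. The product is a five-membered ring with a carbon-nitrogen double bond.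

The forecaster pictured the ylide as an electron-rich partner that would feed its filled orbital into the empty orbital of the alkene. The forecaster reasoned that a carbonyl conjugated with the double bond would lower that empty orbital. The forecaster judged that a propyl group would leave the alkene unactivated. It expected the propanoyl member to have the lower barrier, with a clear gap between the two.

For the energies, unless the sentence names something else, read every energy as electronic energy at ωB97M-V/def2-TZVP on geometries from B3LYP-D3(BJ)/def2-SVP in the gas phase and every barrier as measured from the separated molecules. The blind forecast that the propanoyl member would have the lower barrier holds: the barrier in electronic energy above the separated molecules at ωB97M-V/def2-TZVP//B3LYP-D3(BJ)/def2-SVP in the gas phase for the propanoyl member, 1.5 kcal/mol, is lower than that for the propyl member, 8.6 kcal/mol. As for the size of the difference, the blind forecast of 6.0 kcal/mol for the gap by which the propanoyl member would lie below the other, both barriers taken in electronic energy above the separated molecules at ωB97M-V/def2-TZVP//B3LYP-D3(BJ)/def2-SVP in the gas phase, came out 1.1 kcal/mol too small, which counts as a hit. In the calculation, the barrier in electronic energy above the separated molecules at ωB97M-V/def2-TZVP//B3LYP-D3(BJ)/def2-SVP in the gas phase of the propyl member lies 7.1 kcal/mol above that of the propanoyl member.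

The transition states come next. The propanoyl member has the s-trans shape, with the oxygen of the carbonyl group on the side of its bond to C5 away from the double bond C5-C2. By bond order is meant the Wiberg bond order in the IAO basis, at B3LYP-D3(BJ)/def2-SVP. The group stands on C5. The next bond to ask about is C1-C5. C1-C5 at the transition state of the propanoyl member, 2.52 Å, is longer than that bond at the transition state of the propyl member, 2.41 Å. Turning to C3-C2, the two members are about the same in the C3-C2 distance and the mean share of their change in bond order that the two forming bonds have made, all at the transition state.

Each member can then be read on its own. C1-C5 at the transition state of the propyl member, 2.41 Å, is shorter than C3-C2, 2.50 Å. In terms of progress, C1-C5 and C3-C2 are about equally far along at the transition state of the propyl member. C1-C5 at the transition state of the propanoyl member, 2.52 Å, and C3-C2, 2.50 Å, are about the same. For the evenness of the two forming bonds, the synchronicity at the transition state of the propanoyl member, 0.72, is smaller than that at the transition state of the propyl member, 1.00. As to the place on the path, the transition state is early in both members. At the end of the step, the reaction energy in electronic energy between the separate, relaxed molecules of the two sides at ωB97M-V/def2-TZVP//B3LYP-D3(BJ)/def2-SVP in the gas phase for the propanoyl member, -75.2 kcal/mol, is higher than that for the propyl member, -76.9 kcal/mol.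

Does the C1-C5 distance at the transition state go along with the barrier here?

In this pair the lower barrier in electronic energy above the separated molecules at ωB97M-V/def2-TZVP//B3LYP-D3(BJ)/def2-SVP in the gas phase goes with the longer C1-C5 distance at the transition state.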